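Take the reaction as drawn, `O=CC[C@:8]1([Cl:5])[N:4]=[N:1]1>>O=CC[C:8][Cl:5].[N:4]#[N:1]`, and begin with what sits on the reacting atoms. As drawn, from left to right, this step is a loss of dinitrogen from a diazirine to a carbene. What do you find on C8 in the reactant? You find the chlorine Cl5 and a methylene group, and that methylene group carries an aldehyde group. C8 also belongs to a three-membered ring with N4 and N1, and those two nitrogens are joined by a double bond. Which bonds change? C8-N4 and C8-N1 both break, and the ring opens. N4-N1 rises to a triple bond, and that pair of atoms leaves as dinitrogen. What remains at C8? You count two neighbours there, Cl5 and the methylene carbon, and this divalent atom is the carbene carbon of the product. Nothing was optimised in a solvent model: the gas-phase geometries are kept, and the energy in such a model is computed on them as they are; one level serves throughout, B3LYP-D3(BJ)/def2-SVP, and the energies are electronic; the zero of every barrier is the reactant at its lowest located minimum. This step has a barrier of 33.3 kcal/mol in a conductor-like polarizable continuum model of acetonitrile and one of 34.1 kcal/mol in the SMD (solvation model based on density) continuum model of acetonitrile, a shift of +0.8 kcal/mol with the change of model. With 105 steps of this class counted, the median shift of the barrier is +0.6 kcal/mol; eight of ten lie between +0.1 kcal/mol and +1.0 kcal/mol; this step, itself counted, lies within that span. Should a further step of the class come up, add 0.6 kcal/mol to its barrier in the conductor-like model of acetonitrile to estimate the one in the SMD model of acetonitrile, plus or minus 0.5 kcal/mol, the span's greatest distance from the median; the margin is on the shift alone, not on how true either model is; with 0.5 kcal/mol of margin on 0.6 kcal/mol, eight cases of ten share the sign of the shift, while its size runs from +0.1 kcal/mol to +1.0 kcal/mol. On the present step 33.3 kcal/mol plus 0.6 kcal/mol comes out at 33.9 kcal/mol; in the SMD model of acetonitrile the calculation finds 34.1 kcal/mol; the gap, 0.2 kcal/mol, lies inside the margin; without the 0.6 kcal/mol of the rule the gap is 0.8 kcal/mol.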